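`[cH:1]1[cH:10][n:6][n:7][cH:8][n:3]1.[CH2:11]=[CH2:5]>>[CH:1]1=[N:3][C@@H:8]2[N:7]=[N:6][C@H:10]1[CH2:11][CH2:5]2`

`[cH:1]1[cH:10][n:6][n:7][cH:8][n:3]1.O=[N+]([O-])[CH:5]=[CH2:11]>>O=[N+]([O-])[C@H:5]1[C@@H:8]2[N:7]=[N:6][C@@H:10]([CH:1]=[N:3]2)[CH2:11]1`

One class holds both reactions shown: taken from left to right as drawn, either one is a Diels-Alder reaction of an azine with an alkene or allene.

One thing differs between the two: where the hydrogen member has a hydrogen on C5, the nitro member has a nitro group. Left-hand side, in each reaction: a six-membered ring of three carbons and three nitrogens, plus an alkene with its double bond between C11 and C5. Right-hand side: one molecule, in which C10 and C8 are joined by three two-atom bridges, N6-N7, C1-N3 and C11-C5. New on the right are two bonds, C10-C11 and C8-C5, tying the alkene carbons to the ring. No connection between atoms is gone as drawn; what goes is double-bond character. C11-C5 drops to a single bond. In the ring, C10-N6, N7-C8, C1-C10 and C8-N3 each drop to a single bond, while N6-N7 and C1-N3 each rise to a double bond. The nitro group stands directly on an atom whose bonds change: on the left-hand side on C5, one end of the alkene double bond, and on the right-hand side on C5 again, now a bridge carbon bonded to C8 and C11.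

Both reaction energies are defined alike: the difference between the separate, relaxed molecules of the two sides, with the left-hand side subtracted; the reaction energies compared are electronic ones, for the gas phase; lower means further towards the negative; at 1.0 kcal/mol or less apart, two reaction energies are too close to call; at neither level is a structure relaxed again: reactants and products stand as optimised at B3LYP-D3(BJ)/def2-SVP.

The hydrogen member has a reaction energy of -18.0 kcal/mol at B3LYP-D3(BJ)/def2-SVP, the nitro member one of -16.1 kcal/mol; the difference comes to 1.9 kcal/mol, and the lower value belongs to the hydrogen member.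

At B3LYP-D3(BJ)/def2-TZVP the reaction energy of the hydrogen member is -13.1 kcal/mol and that of the nitro member -10.3 kcal/mol: a difference of 2.8 kcal/mol, and the hydrogen member lies lower.

Subtracting the hydrogen member's reaction energy from the nitro member's gives the energy of a formal exchange: the nitro member's reaction forwards, the hydrogen member's backwards.

The step from B3LYP-D3(BJ)/def2-SVP to B3LYP-D3(BJ)/def2-TZVP changes the reaction energy of the hydrogen member by +4.9 kcal/mol and that of the nitro member by +5.8 kcal/mol: the difference goes from +1.9 kcal/mol to +2.8 kcal/mol, a change of 0.9 kcal/mol.

From 277 reactions of this class 319 pairs were formed and counted: by size, reaction energies shift by 5.9 kcal/mol in the median and differences change by 0.6 kcal/mol; eight in ten differences change by no more than 1.2 kcal/mol; 233 pairs can be ranked at B3LYP-D3(BJ)/def2-SVP, and at B3LYP-D3(BJ)/def2-TZVP the ranking is unchanged in 206, reversed in none and lost, as too close, in 27; the pairs counted for the class include this pair.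

Looking ahead to the next pair of this class, the difference at B3LYP-D3(BJ)/def2-TZVP can be put equal to the one at B3LYP-D3(BJ)/def2-SVP, a rule that is off by 1.2 kcal/mol or less eight times out of ten; of the 233 ranked pairs the ranking survives in 206; a difference changes by 0.6 kcal/mol in the median, a reaction energy on its own shifts by 5.9 kcal/mol: at least twice as much; the accuracy of either level is not what these counts test.

The rule, applied to this pair, misses by 0.9 kcal/mol, within the 1.2 kcal/mol allowed; at B3LYP-D3(BJ)/def2-SVP as at B3LYP-D3(BJ)/def2-TZVP, the lower reaction energy belongs to the hydrogen member.

How often such an estimate holds was counted on some computed cases of the class; for further cases it may hold less often.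

For steps of this kind the more reliable ωB97M-V/def2-TZVP puts the reaction energy about 10 kcal/mol lower than B3LYP-D3(BJ)/def2-TZVP does.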